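Two bonds have to be made in `CN(C)C(=O)[CH:4]=[N+:9]=[N-:6].c1cc(C[C:1]#[CH:5])co1>>CN(C)C(=O)[C@@H:4]1[N:9]=[N:6][C:1](Cc2ccoc2)=[CH:5]1`: C4-C5 forms and N6-C1 forms. The drawing breaks no bond outright. C4-N9 drops to a single bond. C5-C1 is drawn triple on the left and double on the right. C4, N9, N6, C1 and C5 end up in one ring of five atoms. C4 keeps the dimethylamide group and its hydrogen. C1 keeps the methylene link to the furan ring. The step drawn here, read from left to right, is a 1,3-dipolar cycloaddition of a diazo compound to an alkyne.

That settles the structures, and I move on. What is open? How high does the saddle point stand above the two separate molecules? How many different numbers can carry the name barrier for this one saddle point? Which way does each correction go, and by how much?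

I need a reference before any number. Unless something else is named, barriers are counted from the separated molecules and given in electronic energy, in the gas phase, at ωB97M-V/def2-TZVP//B3LYP-D3(BJ)/def2-SVP. I start right there: the calculation gives a barrier of 19.4 kcal/mol above the separated molecules, in electronic energy at ωB97M-V/def2-TZVP//B3LYP-D3(BJ)/def2-SVP in the gas phase. Next comes the zero-point term, with a barrier of 20.9 kcal/mol above the separated molecules, in electronic energy with zero-point energy at ωB97M-V/def2-TZVP//B3LYP-D3(BJ)/def2-SVP in the gas phase. Enthalpy is my third stop, with a barrier of 20.2 kcal/mol above the separated molecules, in enthalpy at ωB97M-V/def2-TZVP//B3LYP-D3(BJ)/def2-SVP in the gas phase. Now I take free energy, and I write down a barrier of 34.3 kcal/mol above the separated molecules, in free energy (harmonic, 1 atm) at ωB97M-V/def2-TZVP//B3LYP-D3(BJ)/def2-SVP in the gas phase.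

The soft vibrations get a second treatment. The treatment of low modes after Grimme places the entropy of each vibration between that of a harmonic oscillator and that of a free rotor, the softer the vibration the closer to the rotor, while zero-point energy and enthalpy stay harmonic. With that treatment I land on a barrier of 35.4 kcal/mol above the separated molecules, in free energy (low modes after Grimme, 1 atm) at ωB97M-V/def2-TZVP//B3LYP-D3(BJ)/def2-SVP in the gas phase.

One choice remains, the standard state. Changing it gives me a barrier of 32.4 kcal/mol above the separated molecules, in free energy (harmonic, 1 M) at ωB97M-V/def2-TZVP//B3LYP-D3(BJ)/def2-SVP in the gas phase. The low-mode treatment in that standard state gives a barrier of 33.5 kcal/mol above the separated molecules, in free energy (low modes after Grimme, 1 M) at ωB97M-V/def2-TZVP//B3LYP-D3(BJ)/def2-SVP in the gas phase.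

Now I follow the step to its end. The path closes with a reaction energy that comes to -41.5 kcal/mol between the minima at the two ends of the path, in electronic energy at B3LYP-D3(BJ)/def2-SVP in the gas phase. I also note a reaction energy that comes to -45.7 kcal/mol between the minima at the two ends of the path, in electronic energy at ωB97M-V/def2-TZVP//B3LYP-D3(BJ)/def2-SVP in the gas phase.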